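`N#C[C:1]1=[C:7](c2ccc([N+](=O)[O-])cc2)[O:9][C:6](=[O:5])[C:10]1=[O:8]>>N#C[C:1]([C:7](c1ccc([N+](=O)[O-])cc1)=[O:9])=[C:10]=[O:8].[C-:6]#[O+:5]`

`N#C[C:1]1=[C:7](c2ccc(Br)cc2)[O:9][C:6](=[O:5])[C:10]1=[O:8]>>N#C[C:1]([C:7](c1ccc(Br)cc1)=[O:9])=[C:10]=[O:8].[C-:6]#[O+:5]`

The two reactions shown share their class: either one, taken from left to right as drawn, is a loss of carbon monoxide from a furan-2,3-dione to an alpha-oxoketene.

One group separates the two structures: the 4-nitrophenyl member carries a 4-nitrophenyl group on C7, and the 4-bromophenyl member carries a 4-bromophenyl group there. On the left-hand side of either reaction stands a single molecule, a five-membered ring built from C1, C7, O9, C6 and C10, with a cyano group on C1, a ring double bond between C1 and C7, and carbonyl oxygens O5 on C6 and O8 on C10. On the right-hand side stand two molecules: an open-chain alpha-oxoketene and carbon monoxide, made up of C6 and O5. In the alpha-oxoketene, C1 carries the cyano group and is bonded to C7 and C10; C7 is a ketone carbon, and C10 and O8 form the ketene end. Two ring bonds are gone in both reactions: O9-C6 breaks and C6-C10 breaks. C1-C7 drops to a single bond. O9-C7 rises to a double bond. C10-C1 rises to a double bond. C6-O5 rises to a triple bond. The changed group stands directly on C7 on both sides, on an atom whose bonds change: on the left-hand side C7 is a ring carbon joined to O9, and on the right-hand side it is the carbonyl carbon of the ketone. The nitro group and the bromine atom stand further off, at the para position of the benzene ring bonded to C7.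

Gas phase and electronic energy are common to the four reaction energies; the four numbers rest on the structures optimised at B3LYP-D3(BJ)/def2-SVP; either member's reaction energy is a difference between the separate, relaxed molecules of the two sides: right-hand side less left-hand side; reaction energies are ranked with their signs, the more negative being the lower, and not ranked at 1.0 kcal/mol or less apart.

At M06-2X/def2-TZVP the 4-nitrophenyl member shows a reaction energy of 16.5 kcal/mol, the 4-bromophenyl member one of 17.9 kcal/mol; the two differ by 1.4 kcal/mol, with the 4-nitrophenyl member the lower.

Taken at ωB97M-V/def2-TZVP, the reaction energy is 15.7 kcal/mol in the 4-nitrophenyl member's case and 17.0 kcal/mol in the 4-bromophenyl member's; the difference comes to 1.3 kcal/mol, and the lower value belongs to the 4-nitrophenyl member.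

The difference, the 4-bromophenyl member's reaction energy less the 4-nitrophenyl member's, is itself a reaction energy: that of a formal exchange, the 4-bromophenyl member's reaction run forwards and the 4-nitrophenyl member's run backwards.

The shifts from M06-2X/def2-TZVP to ωB97M-V/def2-TZVP are -0.8 kcal/mol (the 4-nitrophenyl member) and -0.9 kcal/mol (the 4-bromophenyl member); that takes the difference from +1.4 kcal/mol to +1.3 kcal/mol: a change of 0.1 kcal/mol.

In this class, where 345 pairs of 238 reactions are counted, signs aside, the median is 0.6 kcal/mol for a reaction energy's shift and 0.2 kcal/mol for a difference's change, and 0.7 kcal/mol bounds the change in eight pairs out of ten; a lower member is named at M06-2X/def2-TZVP in 197 pairs; at ωB97M-V/def2-TZVP that member stays lower in 184, gives way in none, and the call is too close in 13; this pair was itself counted.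

For a pair of the class that was not counted, carry the difference at M06-2X/def2-TZVP over unchanged; eight times out of ten the difference at ωB97M-V/def2-TZVP lies within 0.7 kcal/mol of that; the ranking is kept in 184 of 197 ranked pairs; for a single reaction energy the median shift is 0.6 kcal/mol, two times the difference's 0.2 kcal/mol or more; the accuracy of either level is not what these counts test.

This pair: a change of 0.1 kcal/mol in the difference, within the 0.7 kcal/mol that covers eight pairs in ten; the ranking is the same both times: the 4-nitrophenyl member lies lower at M06-2X/def2-TZVP and at ωB97M-V/def2-TZVP.

How often such an estimate holds was counted on some computed cases of the class; for further cases it may hold less often.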